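At its first look the forecaster pictured the diazo carbon as the nucleophilic end of its molecule. Here is the step, and you can read it with me from left to right: `Clc1ccc([CH:3]=[N+:1]=[N-:7])cc1.c1coc([C:5]#[CH:6])c1>>Clc1ccc([C@H:3]2[N:1]=[N:7][CH:6]=[C:5]2c2ccco2)cc1`. The step drawn here, read from left to right, is a 1,3-dipolar cycloaddition of a diazo compound to an alkyne. Partner A is `[N-:7]=[N+:1]=[CH:3]c1ccc(Cl)cc1`, which bears N1, C3 and N7, and partner B is `[CH:6]#[C:5]c1ccco1`, which bears C5 and C6.

What can you read off the drawing? C3 carries one hydrogen and the chlorinated benzene ring, N1 stands between C3 and N7, and N7 is the end of the chain. In partner B, C5 carries the furan ring and C6 carries the terminal hydrogen. On the right of the arrow, C3-C5 is a new bond and N7-C6 is a new bond. Two bonds form, and a ring of five atoms closes: C3, N1, N7, C6 and C5. C3-N1 drops to a single bond. C5-C6 is drawn triple on the left and double on the right.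

What should happen as the partners meet? The forecaster reasoned that C3 would attack C5. It thought that the furan ring would polarise the triple bond. It reasoned that this polarisation would make C5 the electrophilic carbon. The forecaster judged the contact between N7 and C6 to be the weaker interaction. It expected N7-C6 to be noticeably longer than C3-C5 at the transition state.

And the barrier? The forecaster thought that the aryl group would stabilise the reactant and raise the barrier somewhat. It reasoned that conjugation with the furan ring would lower the acceptor orbital slightly. The forecaster argued that the weakly bound complex would already have paid part of the entropic penalty. From these points it inferred one figure for the barrier.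

How would the transition state look? The forecaster pictured both bonds still long and the rings only modestly perturbed. It concluded that the transition state would be central.

Now you open the calculation and go straight to the saddle point. Start with the bond between the diazo carbon and the furan-bearing carbon: the optimised structure has a C3-C5 distance of 2.29 Å at the transition state. The forecast of 2.22 Å for C3-C5 was 0.07 Å too short, which counts as a hit. And the bond from the end nitrogen to the terminal carbon? Here you read an N7-C6 distance of 2.22 Å. The forecast of 2.62 Å for N7-C6 was 0.40 Å too long. Where do these two distances end up? The finished ring has a C3-C5 distance of 1.51 Å at the product end of the path and an N7-C6 distance of 1.42 Å.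

How far have the bonds come by the saddle point? You need a measure for that. By bond order is meant the Wiberg bond order in the IAO basis, by charge the IAO charge, at B3LYP-D3(BJ)/def2-SVP. The two forming bonds show C3-C5 with a bond order of 0.27 at the transition state and N7-C6 with a bond order of 0.30. C3-C5 has made 28% of its change in bond order, and N7-C6 has made 26% of its change in bond order. The two forming bonds have made 27% of their change in bond order on average. And the bonds that the partners bring along? You find C3-N1 with a bond order of 1.28, C5-C6 with a bond order of 2.45 and N7-N1 with a bond order of 2.27. Along the path the bonds change in one stage. On the look of the saddle point, the blind forecast that the transition state would be central does not hold: this is an early transition state.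

Which way has charge moved by then? Partner A has given up 0.11 e of charge at the transition state, and partner B has taken up 0.11 e of charge at the transition state. What about the frontier orbitals of the separate partners? The gap from the HOMO of partner B to the LUMO of partner A at B3LYP-D3(BJ)/def2-SVP, 4.3 eV, is smaller than the gap from the HOMO of partner A to the LUMO of partner B at B3LYP-D3(BJ)/def2-SVP, 4.8 eV.

Now you are ready for the energies. The level is ωB97M-V/def2-TZVP//B3LYP-D3(BJ)/def2-SVP in the gas phase, the energies are given in free energy (harmonic, 1 M) and a barrier is counted from the complex of the two partners, unless something else is named. What does the whole step yield? The calculation arrives at a reaction energy that comes to -42.5 kcal/mol between the minima at the two ends of the path, in free energy (harmonic, 1 M) at ωB97M-V/def2-TZVP//B3LYP-D3(BJ)/def2-SVP in the gas phase. Try a change of medium for a moment: going from the gas phase to the SMD (solvation model based on density) continuum model of toluene at B3LYP-D3(BJ)/def2-SVP, in electronic energy, raises the barrier, counted from the separated molecules, by 1.4 kcal/mol. Here is the second continuum: going from the gas phase to the SMD (solvation model based on density) continuum model of acetonitrile at B3LYP-D3(BJ)/def2-SVP, in electronic energy, raises the barrier, counted from the separated molecules, by 1.8 kcal/mol.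

How high is the climb from the complex? One set of structures, the saddle point and the minima on both sides as optimised at B3LYP-D3(BJ)/def2-SVP, gives a barrier in free energy (harmonic, 1 M) above the complex of the two partners in the gas phase of 20.4 kcal/mol at B3LYP-D3(BJ)/def2-SVP, 23.9 kcal/mol at M06-2X/def2-TZVP, 19.1 kcal/mol at PBE0-D3(BJ)/def2-SVP, 24.2 kcal/mol at ωB97X-D/def2-TZVP and 22.0 kcal/mol at ωB97M-V/def2-TZVP. The blind forecast of 24.0 kcal/mol for the barrier in free energy (harmonic, 1 M) above the complex of the two partners at ωB97M-V/def2-TZVP//B3LYP-D3(BJ)/def2-SVP in the gas phase was 2.0 kcal/mol too high, which counts as a hit.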